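Bonds to make and bonds to break, named by their labels: that is where you start with this drawing, `N#Cc1cccc([C:5]#[N+:8][O-:6])c1.COC(=O)[C:4]#[C:7]C(F)(F)F>>COC(=O)[c:4]1[o:6][n:8][c:5](-c2cccc(C#N)c2)[c:7]1C(F)(F)F`. The step drawn here, read from left to right, is a 1,3-dipolar cycloaddition of a nitrile oxide to an alkyne.

What do you have to make? Two bonds, C5-C7 and O6-C4, and each joins the two molecules of the left side. What do you have to break? Look for a pair of atoms joined on the left and apart on the right, and you find none. C5-N8 and C4-C7 are each drawn triple on the left, and each is drawn double on the right once you write the ring with alternating bonds.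

Now the molecules. On the left you have `N#Cc1cccc([C:5]#[N+:8][O-:6])c1`, a benzene ring with two substituents meta to each other: a cyano group and the chain C5, N8, O6, attached through C5. N8 carries a formal positive charge and O6 a formal negative charge. Its partner is `COC(=O)[C:4]#[C:7]C(F)(F)F`, an alkyne whose C4 bears a methyl ester group and whose C7 bears a trifluoromethyl group. On the right stands one molecule, `COC(=O)[c:4]1[o:6][n:8][c:5](-c2cccc(C#N)c2)[c:7]1C(F)(F)F`, an isoxazole: a five-membered ring, neutral as drawn, running O6, N8, C5, C7, C4 and back to O6. Which end of the alkyne meets which end of the nitrile oxide? The ester group on C4 stands next to O6, and the trifluoromethyl group on C7 stands next to C5, the ring carbon that bears the benzene ring.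

The geometries come from B3LYP-D3(BJ)/def2-SVP and stay the same at both levels; the comparison is of electronic energies in the gas phase; by reaction energy is meant the difference between the separate, relaxed molecules of the two sides. This step's reaction energy reads -75.9 kcal/mol at B3LYP/def2-SVP and -84.4 kcal/mol at B3LYP-D3(BJ)/def2-SVP: a shift of -8.5 kcal/mol. In this class, with 231 steps counted, shifts run from -8.5 kcal/mol to -5.4 kcal/mol in eight cases of ten, with a median of -7.0 kcal/mol; among those counted, this step lies at the lower end of that span. For a further step in this class, the class's rule gives that step's reaction energy at B3LYP-D3(BJ)/def2-SVP as the one at B3LYP/def2-SVP less 7.0 kcal/mol, with a margin of 1.6 kcal/mol, that span's farthest reach from its median; the margin is on the shift between the two levels alone, not on how accurate either level is. This step by the rule: -75.9 kcal/mol less 7.0 kcal/mol comes to -82.9 kcal/mol, where B3LYP-D3(BJ)/def2-SVP gives -84.4 kcal/mol, a gap of 1.5 kcal/mol, inside the margin.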